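Start with what the forecaster could see, and what stayed hidden. It had the two drawn structures, the list of bonds that change, and the method to be used. It had no energy, no distance and no bond order. You are in the same position for a moment, so look at the drawing with me: `CC(N[CH:4](C)C)[C:6](O)=[O:2]>>CC1N[C:4](C)(C)[C:6]1(O)[OH:2]`.

What has to happen? The reactant `C[CH:4](C)NC(C)[C:6](=[O:2])O` carries an isopropyl group on nitrogen, and C4 is its central carbon, bearing two methyl groups and H4. C6 is the carbon of the acid group, doubly bonded to O2. In the product `CC1N[C:4](C)(C)[C:6]1(O)[OH:2]` the C4-C6 bond forms, so a ring of four atoms closes, with the nitrogen as one member. The C4-H4 bond breaks. The O2-H4 bond forms, and C6 ends up with two hydroxyl groups. The C6-O2 bond drops to a single bond. The reacting atoms C4, H4, O2 and C6 make up a ring of four atoms at the transition state.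

Now the forecast. The forecaster reasoned that a hydrogen passed round so tight an array would travel through a sharply bent arrangement with poor overlap. It reasoned that closing the small ring and giving up the carbonyl double bond should leave the product much above the reactant in energy. The forecaster thought the substituents on C4 and the acid function would ease the transfer only slightly. From the climb in energy the forecaster concluded that the transition state should look like the product. It expected the new carbon-carbon contact to be already short, and it expected the bond from C4 to H4 to be clearly stretched. The forecaster judged that the barrier should rank among the highest for four-centre processes, since all the penalties would act at once with nothing to offset them.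

Where do the atoms stand at the saddle point? In the optimised structure you find a C4-C6 distance of 2.09 Å at the transition state, on the way to a C4-C6 distance of 1.58 Å at the product end of the path. On this distance, the blind forecast of 1.95 Å for C4-C6 at the transition state was 0.14 Å too short, which counts as a hit. And the bond that breaks? It begins with a C4-H4 distance of 1.11 Å at the reactant end of the path, and the calculation finds a C4-H4 distance of 1.53 Å at the transition state. The forecast of 1.40 Å for C4-H4 was 0.13 Å too short, which counts as a hit.

How far has each bond come? A word on terms: by bond order is meant the Wiberg bond order in the IAO basis, by charge the IAO charge, at B3LYP-D3(BJ)/def2-SVP. Take the breaking bond: C4-H4 has covered 73% of the way to its product bond order at the transition state. For the two forming bonds, C4-C6 has covered 38% of the way to its product bond order, and O2-H4 has covered 44% of the way to its product bond order. Counting all three, on average the three forming and breaking bonds stand at 52% of their change in bond order. As to the place of the saddle point along the path, the blind forecast that the transition state would be late does not hold: the saddle point is central.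

How high is the climb? The convention comes in here: what follows is electronic energy at ωB97M-V/def2-TZVP on geometries from B3LYP-D3(BJ)/def2-SVP in the gas phase wherever nothing else is named, with each barrier counted from the minimum at the reactant end of the path. Between the two ends the calculation gives a 21.4 kcal/mol reaction energy in electronic energy between the minima at the two ends of the path at ωB97M-V/def2-TZVP//B3LYP-D3(BJ)/def2-SVP in the gas phase. The climb itself comes out as an 87.4 kcal/mol barrier in electronic energy above the minimum at the reactant end of the path at ωB97M-V/def2-TZVP//B3LYP-D3(BJ)/def2-SVP in the gas phase. Set beside that figure, the blind forecast of 75.0 kcal/mol for the barrier in electronic energy above the minimum at the reactant end of the path at ωB97M-V/def2-TZVP//B3LYP-D3(BJ)/def2-SVP in the gas phase was 12.4 kcal/mol too low.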